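`C[C@@]1(CO)C[C@H:5]2[C:1](=O)[O:9][C@@H:3]1[CH:7]=[CH:8]2>>O=[C:1]=[O:9].C[C@@]1(CO)C[CH:5]=[CH:8][CH:7]=[CH:3]1`

`CC1(C)C[C@H:5]2[C:1](=O)[O:9][C@@H:3]1[CH:7]=[CH:8]2>>O=[C:1]=[O:9].CC1(C)C[CH:5]=[CH:8][CH:7]=[CH:3]1`

Each of the two reactions drawn here, read from left to right, is a retro-Diels-Alder loss of carbon dioxide from the bicyclic adduct of a 2-pyrone and an alkene.

The single change between the two structures is one group on one ring carbon: the hydroxymethyl member has a hydroxymethyl group there, and the methyl member has a methyl group. That carbon carries a further methyl group in both members. Each starting material is a bridged lactone with C3 and C5 as bridgeheads. One bridge is the lactone unit of C1 and O9, with C1 also carrying the carbonyl oxygen. Another is the alkene of C7 and C8. The third is two saturated carbons: a ring methylene on C5 and the quaternary carbon on C3. The changed group sits on that quaternary carbon, next to C3, an atom that loses a bond, and the quaternary carbon itself neither gains nor loses one. In both members C5-C1 breaks and C3-O9 breaks. C1 and O9 leave as carbon dioxide, in which O9-C1 rises to a double bond. In the remaining ring, C5-C8 rises to a double bond, C7-C3 rises to a double bond, and C8-C7 drops to a single bond. The other product is a cyclohexadiene that keeps the quaternary carbon with its two groups.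

Gaps of 1.0 kcal/mol or less are left uncalled; the energies at both levels rest on the geometries optimised at B3LYP-D3(BJ)/def2-SVP; electronic energy and the gas phase apply to every barrier here; both members' barriers are counted from the reactant at its lowest located minimum.

For the hydroxymethyl member the barrier at B3LYP/def2-SVP is 30.5 kcal/mol, for the methyl member it is 32.4 kcal/mol, a gap of 1.9 kcal/mol with the hydroxymethyl member as the lower.

The hydroxymethyl member's barrier stands at 30.3 kcal/mol and the methyl member's at 32.1 kcal/mol at B3LYP-D3(BJ)/def2-SVP; between the two lies a gap of 1.8 kcal/mol, the hydroxymethyl member being the lower.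

Set against B3LYP/def2-SVP, B3LYP-D3(BJ)/def2-SVP moves the hydroxymethyl member's barrier by -0.2 kcal/mol and the methyl member's by -0.3 kcal/mol; with its sign, as the methyl member's barrier less the hydroxymethyl member's, the gap reads +1.9 kcal/mol and then +1.8 kcal/mol: a move of 0.1 kcal/mol.

Over 115 counted pairs, made of 117 reactions of this class, barriers move by 0.3 kcal/mol in the median, gaps by 0.2 kcal/mol, each taken without its sign; in eight of ten pairs the gap moves by 0.3 kcal/mol at most; where the gap is called at B3LYP/def2-SVP, in 28 pairs, the order holds at B3LYP-D3(BJ)/def2-SVP in 23, turns in none and is too close to call in 5; this pair is one of those counted.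

As for a further pair of this class, carry the gap over from B3LYP/def2-SVP to B3LYP-D3(BJ)/def2-SVP unchanged and allow 0.3 kcal/mol, which covers eight cases of ten; a single barrier moves further, though by less than twice as much: 0.3 kcal/mol in the median against 0.2 kcal/mol; these numbers leave aside how near either level comes to the truth.

Here the gap moves by 0.1 kcal/mol, which is within the allowance of 0.3 kcal/mol; the pair's order holds: the hydroxymethyl member has the lower barrier at B3LYP/def2-SVP and at B3LYP-D3(BJ)/def2-SVP.

How often such an estimate holds was counted on some computed cases of the class; for further cases it may hold less often.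

The barriers are better taken from ωB97M-V/def2-TZVP, which on the same geometries gives 36.9 kcal/mol for the hydroxymethyl member and 39.1 kcal/mol for the methyl member.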